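Take nothing on trust; read the drawing. The reaction is `c1ccc([C:9]#[N+:2][CH2-:3])cc1.FC(F)(F)OC[C:6]#[CH:7]>>FC(F)(F)OC[C:6]1=[CH:7][CH2:3][N:2]=[C:9]1c1ccccc1`. In `[CH2-:3][N+:2]#[C:9]c1ccccc1`, C9 carries a phenyl ring and is tied by a triple bond to N2, which bears the formal positive charge. N2 is also bonded to C3, a methylene end with the formal negative charge. In `[CH:7]#[C:6]COC(F)(F)F`, C6 and C7 share a triple bond. C7 carries one hydrogen. C6 carries a methylene group, and that methylene holds the oxygen of the trifluoromethoxy group. The phenyl ring thus stands directly on a reacting atom, and the trifluoromethoxy group stands one carbon away from one.

The step drawn here, read from left to right, is a 1,3-dipolar cycloaddition of a nitrile ylide to an alkyne.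

Two bonds form, C9-C6 and C3-C7: the carbon with the phenyl ring meets the carbon with the side chain, and the methylene end meets the carbon with the hydrogen. The drawn product `FC(F)(F)OC[C:6]1=[CH:7][CH2:3][N:2]=[C:9]1c1ccccc1` holds a five-membered ring. Its ring atoms, in order, are C6, C7, C3, N2 and C9. In it, C6 and C7 share a double bond, N2 is doubly bonded to C9 and singly bonded to C3, C9 keeps its phenyl ring, C6 keeps its side chain, and C7 keeps its hydrogen.

Every number needs its terms stated. Barriers are counted from the complex of the two partners; unless something else is named they are given in electronic energy, in the gas phase, at B3LYP-D3(BJ)/def2-SVP. Every bond order needs the same care: bond orders are Wiberg bond orders in the IAO basis.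

Where does the transition state lie? The transition state lies at 26% of the stretch of the path in which the bonds change. Does that per cent say how far the bonds have come? Judged by how far the bond changes have come at the transition state, 19% on average (under 40% early, over 60% late), the transition state is early; the per cent of the stretch says where it lies on the way, which is another measure.

Now the atoms themselves. How far apart do C9 and C6 stand, and C3 and C7? At 25% of the stretch of the path in which the bonds change the electronic energy at B3LYP-D3(BJ)/def2-SVP in the gas phase is 6.8 kcal/mol above the complex of the two partners, with C9-C6 at 2.54 Å (bond order 0.17), C3-C7 at 2.43 Å (0.21).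

How high is the barrier on the way to the two new bonds? The calculation arrives at a barrier in electronic energy above the complex of the two partners at B3LYP-D3(BJ)/def2-SVP in the gas phase that comes to 6.8 kcal/mol. Beside it stands a barrier in electronic energy above the complex of the two partners at ωB97M-V/def2-TZVP//B3LYP-D3(BJ)/def2-SVP in the gas phase that comes to 8.6 kcal/mol.

Along the path the bonds change in one stage.

Look again at C9 and C6, and at C3 and C7: how far apart do they stand further along? At 77% of the stretch of the path in which the bonds change the electronic energy at B3LYP-D3(BJ)/def2-SVP in the gas phase is 41.2 kcal/mol below the complex of the two partners, with C9-C6 at 2.00 Å (bond order 0.78), C3-C7 at 1.59 Å (0.95). At 77% of that stretch the path is not yet at its end: the energy there lies 47.8 kcal/mol above the minimum at the product end of the path. The calculation gives a reaction energy in electronic energy between the minima at the two ends of the path at B3LYP-D3(BJ)/def2-SVP in the gas phase that comes to -89.0 kcal/mol.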